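The first reactant, `CCC[C:9]#[N+:3][S-:2]`, is a chain of three atoms. A propyl group sits on C9, C9 is bonded to N3, and N3 is bonded to S2, which carries no substituent. As drawn, N3 bears a formal positive charge and S2 a formal negative one, and N3 stands between the two reacting ends. The second reactant, `FC(F)[C:7]#[CH:6]`, is a terminal alkyne with two unlike ends: C7 carries the difluoromethyl group, and C6 carries only a hydrogen. The drawn products each hold a five-membered ring.

The two alkyne carbons can be paired with the two reacting ends in two ways. On the path named substituted carbon at sulfur, C9-C6 forms and S2-C7 forms, as in `CCC[C:9]#[N+:3][S-:2].FC(F)[C:7]#[CH:6]>>CCC[c:9]1[n:3][s:2][c:7](C(F)F)[cH:6]1`, and the product is `CCC[c:9]1[cH:6][c:7](C(F)F)[s:2][n:3]1`. On the path named substituted carbon at carbon, C9-C7 forms and S2-C6 forms, as in `CCC[C:9]#[N+:3][S-:2].FC(F)[C:7]#[CH:6]>>CCC[c:9]1[n:3][s:2][cH:6][c:7]1C(F)F`, and the product is `CCC[c:9]1[n:3][s:2][cH:6][c:7]1C(F)F`. As drawn, C9-N3 and C6-C7 are triple bonds in the reactants and ring bonds in either product. The same atoms react on both paths, and the two paths go by the pairing alone.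

The forecaster reasoned from two considerations. The forecaster reasoned that the propyl group on C9 would come close to whatever sat on the alkyne carbon that C9 attacked. The forecaster thought that bonding C9 to C6 would keep the propyl and difluoromethyl groups apart, and that the large sulfur would tolerate C7 far better. The forecaster assumed that the electron-withdrawing difluoromethyl group would polarise the alkyne and leave C6 the more accessible terminus toward C9. It reasoned that the sulfur end would be better matched to C7. The forecaster argued that the other pairing would force the two groups into proximity at C9-C7, and that it would pair the sulfur with the terminal carbon, a less suitable partner. The forecaster expected that the substituted carbon at sulfur path would have the lower barrier. The forecaster guessed a figure for the gap as well.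

The level is ωB97M-V/def2-TZVP//B3LYP-D3(BJ)/def2-SVP in the gas phase and the energies are given in electronic energy, unless something else is named; a barrier is counted from the separated molecules. The blind forecast that the substituted carbon at sulfur path would have the lower barrier does not hold: the barrier in electronic energy above the separated molecules at ωB97M-V/def2-TZVP//B3LYP-D3(BJ)/def2-SVP in the gas phase on the substituted carbon at carbon path, 6.2 kcal/mol, is lower than that on the substituted carbon at sulfur path, 8.5 kcal/mol. As to the size of the gap, the blind forecast of 2.0 kcal/mol for the gap by which the substituted carbon at sulfur path would lie below the other, both barriers taken in electronic energy above the separated molecules at ωB97M-V/def2-TZVP//B3LYP-D3(BJ)/def2-SVP in the gas phase, came out 4.3 kcal/mol too large. In the calculation, the barrier in electronic energy above the separated molecules at ωB97M-V/def2-TZVP//B3LYP-D3(BJ)/def2-SVP in the gas phase of the substituted carbon at sulfur path lies 2.3 kcal/mol above that of the substituted carbon at carbon path, and the substituted carbon at carbon path is favoured over the substituted carbon at sulfur path, of the paths computed.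

What, then, distinguishes the two transition states? By bond order is meant the Wiberg bond order in the IAO basis, by charge the IAO charge, at B3LYP-D3(BJ)/def2-SVP. Position on the path comes first: the transition state is early in both paths. The forming bonds come next, on the path where C9 bonds to C6: C9-C6 and S2-C7 are about equally far along at the transition state of the substituted carbon at sulfur path. Across the pair of paths, the two paths are about the same in the mean share of their change in bond order that the two forming bonds have made, the charge on C9, the charge on S2 and the synchronicity, all at the transition state.

Attention now turns to C6 and C7, whose partners are swapped between the two paths. The optimised structure with S2 bonding to C7 has C6 with a charge of -0.22 e at the transition state of the substituted carbon at sulfur path and C7 with a charge of -0.06 e. Its counterpart, where S2 bonds to C6, shows C6 with a charge of -0.17 e at the transition state of the substituted carbon at carbon path and C7 with a charge of -0.14 e.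

Beyond the saddle points stand the two products: the reaction energy in electronic energy between the separate, relaxed molecules of the two sides at ωB97M-V/def2-TZVP//B3LYP-D3(BJ)/def2-SVP in the gas phase on the substituted carbon at sulfur path, -88.0 kcal/mol, is higher than that on the substituted carbon at carbon path, -89.7 kcal/mol. The same transition states carry a second pair of barriers: the barrier in electronic energy above the separated molecules at B3LYP-D3(BJ)/def2-SVP in the gas phase on the substituted carbon at sulfur path, 4.0 kcal/mol, is higher than that on the substituted carbon at carbon path, 0.6 kcal/mol.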